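Start with what is drawn. The reactant `[H]/N=[C:6](\C)[C@H:2](C)[CH2:9][NH2:4]` carries an imine carbon, C6, with a methyl group and an imine nitrogen on it. C6 is bonded to C2, a carbon that bears a methyl group and a hydrogen. C2 is bonded to the methylene carbon C9, and C9 carries the primary amino nitrogen N4. The products are `C[CH:2]=[CH2:9]` and `[H]/N=[C:6](\C)[NH2:4]`. To get there, C6-N4 forms, C2-C6 breaks and C9-N4 breaks, while C2-C9 rises to a double bond. No hydrogen changes its place. The reacting atoms C6, C2, C9 and N4 form a ring of four atoms at the transition state.

What would one expect from these structures alone? The forecaster reasoned that a four-atom ring is poorly suited to a smooth reorganisation, so that the barrier should be high in its estimate. The forecaster thought that the imine nitrogen makes C6 open to attack by the lone pair on N4. It reasoned that the new bond from N4 to C6 would therefore be made before the carbon skeleton comes apart. The forecaster pictured C6 as a tetrahedral centre bearing both nitrogens, from which the push of the two nitrogen lone pairs would then lengthen C2-C6 and release the alkene, but it was mistaken to count the lone pair of N4, which would already be used in the bond to C6. The forecaster concluded that bond making and fragmentation would show as two stages over a single saddle, and it expected that saddle to be central on the path.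

Now the path itself, from the reactant end. Two conventions are needed for it: barriers are counted from the minimum at the reactant end of the path; unless something else is named they are given in electronic energy, in the gas phase, at B3LYP-D3(BJ)/def2-SVP. Also, by bond order is meant the Wiberg bond order in the IAO basis.

Look at the start of the stretch, and there at the distance between N4 and C6 beside the two bonds that are to go. 3% into the stretch of the path in which the bonds change, the electronic energy at B3LYP-D3(BJ)/def2-SVP in the gas phase stands at 23.8 kcal/mol above the minimum at the reactant end of the path; C6-N4 is 2.08 Å long (bond order 0.15), C2-C6 is 1.58 Å long (0.94), C9-N4 is 1.46 Å long (1.01).

Where does the top of the climb lie? The calculation answers that the transition state lies at 63% of the stretch of the path in which the bonds change. On that placement, the blind forecast that the transition state would be central does not hold: judged by how far the bond changes have come, the transition state is late.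

The next thing to look at is the far side of the saddle, where the question is how the three bonds of the ring stand against each other. 74% into the stretch of the path in which the bonds change, the electronic energy at B3LYP-D3(BJ)/def2-SVP in the gas phase stands at 62.5 kcal/mol above the minimum at the reactant end of the path; C6-N4 is 1.48 Å long (bond order 0.93), C2-C6 is 2.27 Å long (0.17), C9-N4 is 1.93 Å long (0.32).

How do the bond changes line up along the way? For the new bond, C6-N4 is half changed at 30% of the stretch of the path in which the bonds change, and for the carbon-carbon bond, C2-C6 is half changed at 53% of that stretch. As to the sequence, the blind forecast that C6-N4 would change before C2-C6 along the path holds: along the path C6-N4 changes before C2-C6. For the bond from the methylene carbon to nitrogen, along the path C9-N4 lags behind C6-N4. The blind forecast that the path would run in two stages does not hold: the path runs in one stage.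

That leaves the height of the saddle. The path's own level has a 68.1 kcal/mol barrier in electronic energy above the minimum at the reactant end of the path at B3LYP-D3(BJ)/def2-SVP in the gas phase. A single-point energy on the same geometries comes to a 73.1 kcal/mol barrier in electronic energy above the minimum at the reactant end of the path at ωB97M-V/def2-TZVP//B3LYP-D3(BJ)/def2-SVP in the gas phase. Concerning the height, the blind forecast of 48.0 kcal/mol for the barrier in electronic energy above the minimum at the reactant end of the path at B3LYP-D3(BJ)/def2-SVP in the gas phase was 20.1 kcal/mol too low.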